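`C[C:4](C)=[S+:2][O-:7].CC[C:6](C(=O)OC)=[CH2:9]>>CC[C@@:6]1(C(=O)OC)[C:4](C)(C)[S:2][O:7][CH2:9]1`

`C[C:4](C)=[S+:2][O-:7].COC(=O)[C:6](SC)=[CH2:9]>>COC(=O)[C@:6]1(SC)[C:4](C)(C)[S:2][O:7][CH2:9]1`

As drawn, from left to right, either reaction is a 1,3-dipolar cycloaddition of a sulfine (a thiocarbonyl oxide) to an alkene.

In both reactions the same sulfine adds: C4 carries two methyl groups and is double-bonded to S2, and S2, with a formal positive charge, holds O7, with a formal negative charge. The partner in both is an alkene whose terminal methylene carbon, C9, is double-bonded to C6, and C6 carries a methoxycarbonyl group, a methyl ester. Two bonds form, the same ones in the ethyl member and the methylthio member. C4-C6 forms, joining the carbon end of the sulfine to the substituted alkene carbon. O7-C9 forms, joining the oxygen end of the sulfine to the methylene carbon. The double bonds C4-S2 and C6-C9 each drop to a single bond, and the formal charges vanish. The one group that is changed stands on C6, an atom that gains a bond: an ethyl group, attached through carbon, in the ethyl member, and a methylthio group, attached through sulfur, in the methylthio member. Each product is a neutral five-membered ring running C6, C4, S2, O7, C9. In it C4 bears both methyl groups, and C6 is a stereocentre carrying the ester group and the ethyl or methylthio group.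

The numbers compared are electronic energies in the gas phase; each structure is the one optimised at B3LYP-D3(BJ)/def2-SVP, whatever the level of its energy; no lower barrier is named where the two lie within 1.0 kcal/mol; the two barriers have the same kind of zero: the separated molecules. For the ethyl member the barrier at B3LYP/def2-SVP is 21.0 kcal/mol, for the methylthio member it is 18.2 kcal/mol: the two lie 2.8 kcal/mol apart, and the methylthio member has the lower barrier. The ethyl member's barrier stands at 8.3 kcal/mol and the methylthio member's at 5.6 kcal/mol at B3LYP-D3(BJ)/def2-SVP, a gap of 2.7 kcal/mol with the methylthio member as the lower. The barriers move by -12.7 kcal/mol for the ethyl member and by -12.6 kcal/mol for the methylthio member between B3LYP/def2-SVP and B3LYP-D3(BJ)/def2-SVP; the gap between the two, counted as the methylthio member's barrier less the ethyl member's, changes from -2.8 kcal/mol to -2.7 kcal/mol, by 0.1 kcal/mol. Across 436 counted pairs of 356 reactions in this class, by size, the median move is 10.2 kcal/mol for a barrier and 0.6 kcal/mol for a gap, and eight gaps of ten move by 1.1 kcal/mol or less; of the 280 pairs whose gap is called at B3LYP/def2-SVP, the order at B3LYP-D3(BJ)/def2-SVP is the same in 250, the reverse in none and too close to call in 30; the count takes in this pair too. For a further pair of this class, the gap at B3LYP/def2-SVP stands for the gap at B3LYP-D3(BJ)/def2-SVP, give or take 1.1 kcal/mol in eight cases of ten; against a gap's 0.6 kcal/mol, a barrier's own median move is 10.2 kcal/mol: twice as much or more; the 1.1 kcal/mol comes from the spread of the gaps' moves and says nothing of the error of either level. With 0.1 kcal/mol, the move of this pair's gap lies within the allowance of 1.1 kcal/mol; the pair's order holds: the methylthio member has the lower barrier at B3LYP/def2-SVP and at B3LYP-D3(BJ)/def2-SVP.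

How often such an estimate holds was counted on some computed cases of the class; for further cases it may hold less often.

Oxidised sulfur needs a larger basis than def2-SVP. The barriers are better taken from ωB97M-V/def2-TZVP, which on the same geometries gives 20.3 kcal/mol for the ethyl member and 18.2 kcal/mol for the methylthio member.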